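Put the structures on the board first, and read them with me: `C[C@@H:8]([C:4](c1ncco1)=[O:1])[Si:3](C)(C)C>>C/[CH:8]=[C:4](\c1ncco1)[O:1][Si:3](C)(C)C`. What struck the forecaster at once? The forecaster thought of a trade: a carbon-silicon bond should give way to a much stronger oxygen-silicon bond.

Now read the drawing as you would at your desk. On the left, Si3 carries three methyl groups and is bonded to C8. C8 also bears a methyl group and a hydrogen, and it is joined to C4. C4 is the carbonyl carbon: it holds O1 by a double bond and bears an oxazole ring. On the right, Si3 is bonded to O1, and C8 is doubly bonded to C4. So Si3-O1 forms and Si3-C8 breaks, while C8-C4 rises to a double bond and C4-O1 drops to a single bond. As drawn, from left to right, this step is a 1,3-shift of a silyl group from carbon to oxygen.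

What should such a shift cost? The forecaster pictured one concerted move. It pictured silicon as passing from C8 to O1 through a pseudo-pentacoordinate arrangement, in a cyclic array of Si3, C8, C4 and O1. Such a ring should cost energy, but the forecaster reasoned that silicon should accommodate hypervalency well. The forecaster expected the oxazole ring to stabilise the negative charge building on O1, and it reasoned that this should ease the barrier. It expected the methyl group on C8 to destabilise C8 slightly, but it thought the developing double bond should offset that. Then the forecaster judged the height of the barrier from this balance.

And the look of the transition state? The forecaster expected Si3-C8 to be stretched but unbroken there, and it expected Si3-O1 to be still long. It reasoned that the strong oxygen-silicon bond should make the step strongly exothermic, and it concluded that the transition state should be early.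

Now leave the forecast behind and open the calculation. Before any energy, you need the ground rules: barriers are counted from the reactant at its lowest located minimum; unless something else is named they are given in electronic energy, in the gas phase, at B3LYP-D3(BJ)/def2-TZVP//B3LYP-D3(BJ)/def2-SVP.

How high is the climb, then? The calculation arrives at a barrier in electronic energy above the reactant at its lowest located minimum at B3LYP-D3(BJ)/def2-TZVP//B3LYP-D3(BJ)/def2-SVP in the gas phase that comes to 32.8 kcal/mol. The blind forecast of 28.0 kcal/mol for the barrier in electronic energy above the reactant at its lowest located minimum at B3LYP-D3(BJ)/def2-TZVP//B3LYP-D3(BJ)/def2-SVP in the gas phase lies 4.8 kcal/mol under the calculated value. And how do the two ends of the step compare? Here you get a reaction energy of -12.0 kcal/mol in electronic energy between the separate, relaxed molecules of the two sides at B3LYP-D3(BJ)/def2-TZVP//B3LYP-D3(BJ)/def2-SVP in the gas phase. What shape has the path? The path runs in one stage.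

Now the geometry, where you can follow each bond by its atoms. Begin with the bond that breaks, for which the optimised structures give an Si3-C8 distance of 1.93 Å at the reactant end of the path and an Si3-C8 distance of 2.29 Å at the transition state. The forecast of 2.30 Å for Si3-C8 is 0.01 Å longer than the calculated value and counts as a hit. Next, take the bond that forms: look along the path and you find an Si3-O1 distance of 1.70 Å at the product end of the path and an Si3-O1 distance of 2.00 Å at the transition state. The forecast of 2.00 Å for Si3-O1 is exactly the calculated value and counts as a hit.

One definition before the last question: by bond order is meant the Wiberg bond order in the IAO basis, by charge the IAO charge, at B3LYP-D3(BJ)/def2-SVP. How far have the bonds travelled at the transition state? The two contacts to silicon carry an Si3-O1 bond order of 0.39 at the transition state and an Si3-C8 bond order of 0.35. Inside the frame of carbon and oxygen, the structure has a C8-C4 bond order of 1.35 and a C4-O1 bond order of 1.33. Counted as progress, Si3-O1 has covered 51% of the way to its product bond order, and Si3-C8 has covered 56% of the way to its product bond order. On average the two forming and breaking bonds stand at 53% of their change in bond order. So where does the saddle point stand on the path? The blind forecast that the transition state would be early does not hold: the saddle point is central.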